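`O=C1CC[N+:7](=[CH2:3])[N-:4]1.CC(C)O[CH:8]=[CH2:2]>>CC(C)O[C@@H:8]1[CH2:3][N:7]2CCC(=O)[N:4]2[CH2:2]1`

`O=C1CC[N+:7](=[CH2:3])[N-:4]1.CCC[CH:8]=[CH2:2]>>CCC[C@H:8]1[CH2:3][N:7]2CCC(=O)[N:4]2[CH2:2]1`

Taken from left to right as drawn, each of the two reactions is a 1,3-dipolar cycloaddition of an azomethine imine to an alkene.

The isopropoxy member and the propyl member differ in one group, the group on C8: an isopropoxy group, bound through its oxygen atom, in the isopropoxy member, and a propyl group, bound through a methylene carbon, in the propyl member. On the left-hand side of each reaction stand two separate molecules. One is the azomethine imine, identical in both members: a five-membered ring containing N7 and N4, with C3 as a methylene end doubly bonded to N7, a formal positive charge on N7 and a formal negative charge on N4. The other is the alkene, with its double bond between C8 and C2. On the right-hand side stands a single bicyclic molecule, two five-membered rings that share N7 and N4. It has two bonds that the left-hand side lacks: C3-C8 forms and N4-C2 forms. C3-N7 drops to a single bond, C8-C2 drops to a single bond, and both formal charges are gone. The changed group sits directly on C8, an atom whose bonds change, on both sides of each reaction; on the right-hand side C8 is an atom of the new ring, bonded to C3 and C2.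

What is compared throughout is the electronic reaction energy in the gas phase; structures are not part of the comparison: reactants and products are those optimised at B3LYP-D3(BJ)/def2-SVP for both levels; one definition serves both members: right-hand side less left-hand side, taken between the separate, relaxed molecules of the two sides; a difference of 1.0 kcal/mol or less is too close to call; above that, the lower reaction energy is the more negative or less positive one. The isopropoxy member's reaction energy at B3LYP/def2-SVP amounts to -31.1 kcal/mol, the propyl member's to -36.4 kcal/mol; the propyl member's reaction energy is the lower of the two, by 5.3 kcal/mol. For the reaction energy at B3LYP-D3(BJ)/def2-SVP the calculation returns -39.2 kcal/mol for the isopropoxy member and -42.9 kcal/mol for the propyl member; the two differ by 3.7 kcal/mol, with the propyl member the lower. Subtracting the isopropoxy member's reaction energy from the propyl member's gives the energy of a formal exchange: the propyl member's reaction forwards, the isopropoxy member's backwards. On going from B3LYP/def2-SVP to B3LYP-D3(BJ)/def2-SVP the reaction energy of the isopropoxy member shifts by -8.1 kcal/mol, the one of the propyl member by -6.5 kcal/mol; with its sign, the difference is -5.3 kcal/mol before and -3.7 kcal/mol after the change, 1.6 kcal/mol apart. For this class the count runs over 288 pairs, which draw on 303 reactions: the median shift of a reaction energy is 8.4 kcal/mol in size, the median change of a difference 0.7 kcal/mol; eight in ten differences change by 1.4 kcal/mol or less; of 199 pairs with a lower member at B3LYP/def2-SVP, that member is still the lower at B3LYP-D3(BJ)/def2-SVP in 174, the other one in 2, and the call is too close in 23; this pair is one of the pairs counted for the class. Given a further pair from this class, take the difference as it stands at B3LYP/def2-SVP and use that value at B3LYP-D3(BJ)/def2-SVP: eight pairs out of ten stay within 1.4 kcal/mol; the ranking is kept in 174 of 199 ranked pairs; for a single reaction energy the median shift is 8.4 kcal/mol: at least twice a difference's 0.7 kcal/mol; the 1.4 kcal/mol reflects how the differences scatter, not how accurate either level is. This pair: a change of 1.6 kcal/mol in the difference, outside the 1.4 kcal/mol that covers eight pairs in ten; and the propyl member keeps the lower reaction energy from B3LYP/def2-SVP to B3LYP-D3(BJ)/def2-SVP.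

How often such an estimate holds was counted on some computed cases of the class; for further cases it may hold less often.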